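Which bonds change in the step `C[C@@H:2]([C:8](c1ncco1)=[O:6])[Si:9](C)(C)C>>C/[CH:2]=[C:8](/c1ncco1)[O:6][Si:9](C)(C)C`, and what are the molecules on its two sides?

Si9-O6 has to be made and Si9-C2 has to be broken. As drawn, from left to right, this step is a 1,3-shift of a silyl group from carbon to oxygen. The left side shows a ketone: its carbonyl carbon C8 is double-bonded to O6 and joined on one side to C2 and on the other to an oxazole ring, through the ring carbon that lies between the ring nitrogen and the ring oxygen. C2 bears a methyl group, one hydrogen, C8 and the trimethylsilyl group, attached through Si9. C2 is a stereocentre as drawn. The right side shows a silyl enol ether. Si9, with its three methyl groups, is bonded to O6 there, and O6 has two single bonds, one to Si9 and one to C8. C2-C8 rises to a double bond and C8-O6 drops to a single bond. C2 is no longer a stereocentre: its partners are the methyl group, its hydrogen and C8. The new double bond is drawn with a defined geometry, the methyl group on C2 and the ring on C8 standing on opposite sides of it.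

Each reaction energy is taken between the reactant and the product, each at its lowest located minimum; only the level of the energy changes: the geometries are those of B3LYP-D3(BJ)/def2-SVP; electronic energies in the gas phase are used throughout. At M06-2X/def2-TZVP this step's reaction energy is -16.9 kcal/mol; at ωB97M-V/def2-TZVP it is -14.0 kcal/mol; that is a shift of +2.9 kcal/mol. Within the class, over 203 counted steps, the shift has its median at +2.9 kcal/mol; +2.5 kcal/mol to +3.4 kcal/mol holds eight of ten; among those counted, this step lies inside that span. On a further step of the class, add 2.9 kcal/mol to the value at M06-2X/def2-TZVP, and the result estimates its reaction energy at ωB97M-V/def2-TZVP; the margin is 0.5 kcal/mol, as far as that span reaches from the median; the margin tells how well the one level can stand in for the other in this class, not how accurate either is. On this step -16.9 kcal/mol plus 2.9 kcal/mol gives -14.0 kcal/mol, which is the value computed at ωB97M-V/def2-TZVP to the tenth.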